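`C[C:7](=[O:3])[C:8](C)=[C:5](C)C`

The reacting atoms of this open-chain ketone bear methyl groups and no hydrogen: one methyl group on the carbonyl carbon C7, one on the adjacent alkene carbon C8, and two on the terminal alkene carbon C5, in the reaction drawn as `C[C:7](=[O:3])[C:8](C)=[C:5](C)C>>C[C:7]1=[C:8](C)[C:5](C)(C)[O:3]1`. This step is classed by the bonds that change in it: a carbon-oxygen bond forms, a carbon-carbon single bond becomes a double bond, a carbon-carbon double bond becomes a single bond and a carbon-oxygen double bond becomes a single bond; the other members are steps that start from one molecule, taken from a public data set and computed anew, that share this pattern. Membership goes by the changing bonds and by which of them share an atom, not by what else the molecule bears; the largest member has 9 non-hydrogen atoms. The reactant is one neutral molecule without a ring, in which the C7-O3 double bond and the C8-C5 double bond are joined through the C7-C8 single bond. The atoms O3, C7, C8 and C5 make up an unbranched chain within it, with the carbonyl oxygen O3 at one end and the dimethyl-bearing carbon C5 at the other. The new bond, C5-O3, forms between these two ends. C8-C5 drops to a single bond, C7-O3 drops to a single bond, and C7-C8 rises to a double bond. The product is a cyclic ether whose new ring holds O3, C7, C8 and C5. In it, O3 bears C5 and C7, C7 and C8 each keep a methyl group on either end of the ring's double bond, and C5 is a saturated carbon bearing O3, C8 and two methyl groups. Barriers from the minimum at the reactant end of the path, in electronic energy, in the gas phase, on geometries optimised at B3LYP-D3(BJ)/def2-SVP. This step's barrier is 45.8 kcal/mol at B3LYP/def2-SVP and 46.2 kcal/mol at B3LYP-D3(BJ)/def2-SVP: it moves by +0.4 kcal/mol. In its class, 123 steps computed alike, the same change comes to +0.3 kcal/mol in the median and to between -0.2 kcal/mol and +0.7 kcal/mol in eight of ten: this step lies inside that span. The class's median move is small, +0.3 kcal/mol, so it is the allowance that counts; for a next step of this class computed alike, add the class's median to its barrier at B3LYP/def2-SVP and allow 0.5 kcal/mol either way for the barrier at B3LYP-D3(BJ)/def2-SVP: the sum lay that near in eight of ten or more of the steps counted. Taken as it is, this step's barrier at B3LYP/def2-SVP misses the one at B3LYP-D3(BJ)/def2-SVP by 0.4 kcal/mol; the class's median added gives a sum of 46.1 kcal/mol, 0.1 kcal/mol away: within the allowance. The 123 steps counted include this step.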